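Which groups sit on the reacting atoms and next to them? The drawing holds them all: `C[C:8]([C:2](=O)[CH:9](C(N)=O)[CH3:7])=[CH2:4]>>NC(=O)[CH:9]=[CH2:7].C[C:8](=[C:2]=O)[CH3:4]`. A carbon-hydrogen bond forms, a carbon-carbon bond breaks, a carbon-hydrogen bond breaks, two carbon-carbon single bonds become double bonds and a carbon-carbon double bond becomes a single bond: this step and the other members of its class, steps that start from one molecule, taken from two public data sets and computed anew, share this pattern of bonds. Of a structure only the changing bonds, and which of them have an atom in common, decide on membership; 10 non-hydrogen atoms is the largest member's size.

What stands around the carbonyl carbon of the starting molecule? This molecule is a ketone, and its carbonyl carbon C2 bears an oxygen and two different carbon neighbours. One neighbour is C8, which carries a methyl group and a double bond to the methylene end C4. The other neighbour is C9, which carries one hydrogen, an amide group and the methyl carbon C7. The amide group is joined to C9 through its own carbonyl carbon, and its nitrogen bears two hydrogens. H7 is one of the three hydrogens on C7.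

Which bonds change? C4-H7 forms and H7-C7 breaks, with H7 passing from the methyl carbon to the methylene end. C2-C9 breaks, and the one molecule becomes two. C9-C7 rises to a double bond. C8-C2 rises to a double bond as well, and C4-C8 drops to a single bond.

How are the reacting atoms arranged at the saddle point? There C4, C8, C2, C9, C7 and H7 form a ring of six atoms, with H7 between C7 and C4.

What is new in the products? The acrylamide ends in the methylene carbon C7, and the ketene has two double bonds at C2, with two methyl groups on C8.

Both barriers are electronic energies in the gas phase, counted from the minimum at the reactant end of the path, on geometries from B3LYP-D3(BJ)/def2-SVP. The barrier of this step: 58.9 kcal/mol at B3LYP-D3(BJ)/def2-SVP; 66.0 kcal/mol at ωB97M-V/def2-TZVP; the move, +7.1 kcal/mol. Eight of ten of the 50 steps of its class computed alike show a move between +5.2 kcal/mol and +10.1 kcal/mol, with a median of +6.9 kcal/mol: this step lies inside that span. Take the barrier at B3LYP-D3(BJ)/def2-SVP of a next step computed alike and add the median of its class; the barrier at ωB97M-V/def2-TZVP should lie within 3.2 kcal/mol of that: in the class itself that held for eight of ten or more of the steps. Left as it stands, this step's 58.9 kcal/mol at B3LYP-D3(BJ)/def2-SVP lies 7.1 kcal/mol from its barrier at ωB97M-V/def2-TZVP; the class's median added gives a sum of 65.8 kcal/mol, 0.2 kcal/mol away: within the allowance. The 50 steps counted include this step.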